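Start with the groups on the reacting atoms, all of which you can read straight off the drawing: `COC[C@@H:2]1[O:7][O:9][O:6][CH2:8]1>>[O+:6]([O-:9])=[CH2:8].COC[CH:2]=[O:7]`. The step drawn here, read from left to right, is a cycloreversion of a primary ozonide to a carbonyl oxide and a carbonyl compound. What do you see on the left? You see a saturated ring of five atoms: two carbons, C2 and C8, bonded to each other, and an unbroken chain of three oxygens, O7, O9 and O6, that closes the ring from C2 round to C8. Which groups sit on it? C2 bears one hydrogen and a methoxymethyl side chain: a methylene carbon on the ring, then an ether oxygen, then a methyl group. As drawn, C2 is a stereocentre. C8 bears two hydrogens and nothing else. O9, the middle oxygen of the chain, bears no group at all, only its bonds to O7 and O6. The atoms of the side chain carry no labels, and they appear unchanged on the right.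

Now, which bonds change? Two bonds of the ring break: C8-C2, its one carbon-carbon bond, and O9-O7, the oxygen-oxygen bond on the side of C2. No bond forms between atoms that were apart in the ring, and O9 and O6 stay bonded to each other. What do you have on the right, then? You have two molecules. In one, O7-C2 rises to a double bond, which makes C2 an aldehyde carbon that is no longer a stereocentre. In the other, C8-O6 rises to a double bond, O6 bears a formal positive charge, and O9, now terminal, bears a formal negative charge.

Both barriers count from the reactant at its lowest located minimum, at B3LYP-D3(BJ)/def2-SVP in the gas phase, with geometries and harmonic frequencies of that level; in this class one molecule passes through the saddle point. Zero-point energy is what a molecule's vibrations keep at absolute zero; a barrier takes in its change from starting point to saddle point. A correction of -2.2 kcal/mol leads from 16.6 kcal/mol in electronic energy to 14.4 kcal/mol with zero-point energy. 32 reactions of the class are counted: their median correction is -2.0 kcal/mol, and four of five run from -2.3 kcal/mol to -1.8 kcal/mol. Among these reactions a correction of -2.0 kcal/mol brought the electronic barrier to the one with zero-point energy, within a margin of 0.3 kcal/mol, in at least four cases in five. 16.6 kcal/mol less 2.0 kcal/mol leaves 14.6 kcal/mol; computed: 14.4 kcal/mol; the gap, 0.2 kcal/mol, lies inside the margin.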